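`COC(=O)[CH:1]=[N+:9]=[N-:7].C/[N:5]=[CH:4]/CC(F)(F)F`

Question: in the step below, which bonds are new, which are gone, and what do the two sides of the step come to in the calculation?

A methyl ester group sits on C1 of the diazo compound, a methylene group bearing a trifluoromethyl group sits on C4 of the imine, and a methyl group sits on N5 of the imine, in the step `COC(=O)[CH:1]=[N+:9]=[N-:7].C/[N:5]=[CH:4]/CC(F)(F)F>>COC(=O)[C@H:1]1[N:9]=[N:7][N:5](C)[C@@H:4]1CC(F)(F)F`. As drawn, from left to right, this step is a 1,3-dipolar cycloaddition of a diazo compound to an imine.

On the left stand two molecules. The diazo compound `COC(=O)[CH:1]=[N+:9]=[N-:7]` has one hydrogen on C1, and C1 is doubly bonded to N9. N9 carries a formal positive charge and is doubly bonded to the terminal N7, which carries a formal negative charge. The imine `C/[N:5]=[CH:4]/CC(F)(F)F` has a double bond between C4 and N5, and C4 bears one hydrogen.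

On the right stands one molecule, `COC(=O)[C@H:1]1[N:9]=[N:7][N:5](C)[C@@H:4]1CC(F)(F)F`, with a five-membered ring of two carbons and three nitrogens. Two bonds form: C1-C4 joins the two carbons, and N7-N5 joins the terminal nitrogen of the diazo unit to the imine nitrogen. C1-N9 drops to a single bond, and C4-N5 drops to a single bond. The ring has its one double bond between N9 and N7, and the product carries no formal charges. N5 now has three single bonds, to its methyl carbon, to C4 and to N7. C1 and C4 are stereocentres in the product, each drawn with a defined configuration.

The energies are electronic, in the gas phase; the two levels differ in how the energy is computed, not in the structures: the geometries are those of B3LYP-D3(BJ)/def2-SVP; each reaction energy is taken between the separate, relaxed molecules of the two sides. At B3LYP/def2-SVP this step's reaction energy is -13.7 kcal/mol; at B3LYP-D3(BJ)/def2-SVP it is -21.5 kcal/mol; that is a shift of -7.8 kcal/mol. Within the class, over 68 counted steps, the median shift is -7.8 kcal/mol and eight of ten fall between -9.2 kcal/mol and -6.0 kcal/mol; among those counted, this step lies inside that span. For a further step in this class, take 7.8 kcal/mol off its reaction energy at B3LYP/def2-SVP to estimate the one at B3LYP-D3(BJ)/def2-SVP; 1.8 kcal/mol is the margin, that span's farthest reach from its median; such a margin covers the move from one level to the other and says nothing of the error left at the second. Worked on this step, -13.7 kcal/mol less 7.8 kcal/mol makes -21.5 kcal/mol: the value at B3LYP-D3(BJ)/def2-SVP, to the tenth.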